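Notes to self on the cycloaddition of `[CH:1]#[N+:2][NH-:7]` with `[CH2:8]=[CH:6]NC(C)=O`. The ring in which the bonds change has five atoms at the saddle point: C1, N2 and N7 from the first partner, C6 and C8 from the second. The whole labelled reaction is `[CH:1]#[N+:2][NH-:7].CC(=O)N[CH:6]=[CH2:8]>>CC(=O)N[C@@H:6]1[NH:7][N:2]=[CH:1][CH2:8]1`.

Reading the drawn structures. C1 is the carbon terminus of the three-atom unit and N7 is its nitrogen terminus, carrying the formal negative charge; N2 in the middle carries the positive one. In the alkene partner, C8 is the methylene end and C6 bears the acetamide nitrogen. Two bonds form: C1-C8 is a new bond, and N7-C6 is a new bond. C1-N2 is drawn triple on the left and double in the product. C8-C6 drops to a single bond. The product `CC(=O)N[C@H:6]1[CH2:8][CH:1]=[N:2][NH:7]1` is a ring of five atoms with the acetamide group on C6, and no formal charges remain.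

The saddle point and the minima on both sides were optimised at B3LYP-D3(BJ)/def2-SVP; every other level here is a single point on those structures. Convention for everything below: what follows is electronic energy at B3LYP-D3(BJ)/def2-SVP in the gas phase wherever nothing else is named, with each barrier counted from the complex of the two partners.

Questions to carry. How high is the climb from the complex at the geometry's own level? What does each other level give for this same saddle point, and which way does each shift go?

At the geometry's own level the step has a barrier of 13.9 kcal/mol in electronic energy above the complex of the two partners at B3LYP-D3(BJ)/def2-SVP in the gas phase. Across the whole path I get a reaction energy in electronic energy between the minima at the two ends of the path at B3LYP-D3(BJ)/def2-SVP in the gas phase that comes to -51.3 kcal/mol.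

Now the other levels, by name. Starting with the Pople-type basis, the single points show a barrier of 14.1 kcal/mol in electronic energy above the complex of the two partners at B3LYP/6-31G(d)//B3LYP-D3(BJ)/def2-SVP in the gas phase. As for the shift, set against B3LYP-D3(BJ)/def2-SVP, B3LYP/6-31G(d)//B3LYP-D3(BJ)/def2-SVP moves the barrier, counted from the complex of the two partners, by 0.2 kcal/mol, which counts as about the same, both in electronic energy in the gas phase. With the dispersion-corrected name on that basis, the result is a barrier of 12.4 kcal/mol in electronic energy above the complex of the two partners at B3LYP-D3(BJ)/6-31G(d)//B3LYP-D3(BJ)/def2-SVP in the gas phase. Here set against B3LYP-D3(BJ)/def2-SVP, B3LYP-D3(BJ)/6-31G(d)//B3LYP-D3(BJ)/def2-SVP lowers the barrier, counted from the complex of the two partners, by 1.6 kcal/mol, both in electronic energy in the gas phase.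

Next the three triple-zeta single points. The one keeping the geometry's own functional name yields a barrier of 13.4 kcal/mol in electronic energy above the complex of the two partners at B3LYP-D3(BJ)/def2-TZVP//B3LYP-D3(BJ)/def2-SVP in the gas phase. For it, set against B3LYP-D3(BJ)/def2-SVP, B3LYP-D3(BJ)/def2-TZVP//B3LYP-D3(BJ)/def2-SVP moves the barrier, counted from the complex of the two partners, by 0.6 kcal/mol, which counts as about the same, both in electronic energy in the gas phase. Its reaction energy: a reaction energy in electronic energy between the minima at the two ends of the path at B3LYP-D3(BJ)/def2-TZVP//B3LYP-D3(BJ)/def2-SVP in the gas phase that comes to -48.0 kcal/mol. Then set against B3LYP-D3(BJ)/def2-SVP, PBE0-D3(BJ)/def2-TZVP//B3LYP-D3(BJ)/def2-SVP lowers the barrier, counted from the complex of the two partners, by 1.5 kcal/mol, both in electronic energy in the gas phase. Finally, set against B3LYP-D3(BJ)/def2-SVP, ωB97M-V/def2-TZVP//B3LYP-D3(BJ)/def2-SVP moves the barrier, counted from the complex of the two partners, by 1.0 kcal/mol, which counts as about the same, both in electronic energy in the gas phase. Outside that comparison, ωB97M-V/def2-TZVP, which benchmarks usually find more accurate, gives this step a reaction energy of -59.6 kcal/mol on the same geometries.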